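`CC(C)(C)[CH:2]=[N+:4]=[N-:8].N#CC[C:1]#[CH:3]>>CC(C)(C)[C@@H:2]1[N:4]=[N:8][C:1](CC#N)=[CH:3]1`

`[CH2:2]=[N+:4]=[N-:8].N#CC[C:1]#[CH:3]>>N#CC[C:1]1=[CH:3][CH2:2][N:4]=[N:8]1`

Read from left to right, both reactions drawn here are of one class: each is a 1,3-dipolar cycloaddition of a diazo compound to an alkyne.

The single change between the two structures stands on C2 of the diazo compound: in the tert-butyl member C2 bears a tert-butyl group and one hydrogen, and in the hydrogen member a second hydrogen replaces that group, which leaves diazomethane itself. In each diazo compound C2 is doubly bonded to N4, the central nitrogen with a formal positive charge, and N4 is doubly bonded to the terminal N8, which has a formal negative charge. Both members share one alkyne partner, in which the terminal carbon C3 bears a hydrogen and C1 bears a cyanomethyl group. Two bonds form in both reactions: C2-C3 joins the diazo carbon to the terminal alkyne carbon, and N8-C1 joins the terminal nitrogen to the substituted alkyne carbon. No bond breaks as drawn. C2-N4 drops to a single bond, and C3-C1, a triple bond in the alkyne, is drawn as a double bond in the product. The varied group thus sits directly on an atom that takes a new bond. Each product holds a ring of five atoms, C2, C3, C1, N8 and N4, with the cyanomethyl group on C1. In the tert-butyl member's product C2 is a stereocentre drawn with one configuration; in the hydrogen member's product C2 is a methylene carbon.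

No lower barrier is named where the two lie within 1.0 kcal/mol; the zero of both barriers is the separated molecules; one set of geometries, from B3LYP-D3(BJ)/def2-SVP, serves both levels; electronic energy and the gas phase apply to every barrier here.

The tert-butyl member comes to a barrier of 12.6 kcal/mol at M06-2X/def2-TZVP, the hydrogen member to one of 15.5 kcal/mol; the tert-butyl member's is the lower by 2.9 kcal/mol.

At ωB97M-V/def2-TZVP the barrier is 11.2 kcal/mol for the tert-butyl member and 14.4 kcal/mol for the hydrogen member, a gap of 3.2 kcal/mol with the tert-butyl member as the lower.

From M06-2X/def2-TZVP to ωB97M-V/def2-TZVP the tert-butyl member's barrier moves by -1.4 kcal/mol and the hydrogen member's by -1.1 kcal/mol; taken as the hydrogen member's barrier less the tert-butyl member's, the gap is +2.9 kcal/mol at M06-2X/def2-TZVP and +3.2 kcal/mol at ωB97M-V/def2-TZVP, a move of 0.3 kcal/mol.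

Across 329 counted pairs of 315 reactions in this class, a single barrier moves by a median of 1.7 kcal/mol, the gap of a pair by a median of 0.2 kcal/mol, signs left aside; eight of ten gaps stay within 0.5 kcal/mol; where the gap is called at M06-2X/def2-TZVP, in 252 pairs, the order holds at ωB97M-V/def2-TZVP in 239, turns in none and is too close to call in 13; the count takes in this pair too.

With a further pair of the class in view, the gap at ωB97M-V/def2-TZVP is usually found within 0.5 kcal/mol of the gap at M06-2X/def2-TZVP; the barriers themselves move at least twice as far: 1.7 kcal/mol in the median against 0.2 kcal/mol; these numbers are on the change of level alone, not on how true either level is.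

For this pair the gap's move is 0.3 kcal/mol: within the 0.5 kcal/mol that covers eight cases of ten; the order of the two holds, with the tert-butyl member the lower at M06-2X/def2-TZVP as at ωB97M-V/def2-TZVP.

How often such an estimate holds was counted on some computed cases of the class; for further cases it may hold less often.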